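Start with what the forecaster could see, and what it could not. It had the two structures, the bonds that change, the level, the medium and the question, and it had no number of the calculation. Here is the step as drawn: `CC[C:8]#[N+:9][N-:6]C.CN(C)C(=O)[C:3]#[CH:4]>>CC[c:8]1[n:9][n:6](C)[c:3](C(=O)N(C)C)[cH:4]1`. As drawn, from left to right, this step is a 1,3-dipolar cycloaddition of a nitrile imine to an alkyne. Partner A is `CC[C:8]#[N+:9][N-:6]C`, which bears N6, C8 and N9, and partner B is `[CH:4]#[C:3]C(=O)N(C)C`, which bears C3 and C4.

What can you read off the drawing yourself? In partner A, C8 carries an ethyl group, N6 carries a methyl group, and N9 links the two. In partner B, C3 carries the dimethylamide group and C4 carries a hydrogen. Two bonds must form, C8-C4 and N6-C3. The product is drawn with a five-membered ring.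

So how would you reason from there with no computer at hand? The forecaster pictured partner A as an electron-rich dipole with its largest occupied-orbital amplitude on C8. It expected the amide group of partner B to withdraw electron density and to make C4 the electrophilic end. The forecaster reasoned that C8 would drive the bond formation and that N6 would follow as charge shifted onto the amide carbonyl. The forecaster judged the dipole to be reactive and the ring closure to be strongly exothermic. It concluded that the transition state should sit early along the path. It expected the free-energy barrier above the complex to include the cost of organising the two partners.

Now turn to the calculation, and begin with the carbon-carbon contact. The optimised structure has C8-C4 measuring 2.27 Å at the transition state. The forecast of 2.15 Å for C8-C4 was 0.12 Å too short, which counts as a hit. The path ends with C8-C4 measuring 1.41 Å at the product end of the path. And the carbon-nitrogen contact? Here the structure has N6-C3 measuring 2.62 Å at the transition state. The forecast of 2.45 Å for N6-C3 was 0.17 Å too short. In the finished ring you find N6-C3 measuring 1.37 Å at the product end of the path.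

How far have the bonds come? A word on the terms you need: the charges are IAO charges and the bond orders are of Wiberg's kind, in the IAO basis, at B3LYP-D3(BJ)/def2-SVP. In the forming bonds you read a C8-C4 bond order of 0.24 at the transition state and an N6-C3 bond order of 0.13. C8-C4 has covered 17% of the way to its product bond order, and N6-C3 has covered 9% of the way to its product bond order. On average the two forming bonds stand at 13% of their change in bond order. The blind forecast that the transition state would be early holds: the transition state is early. The multiple bonds of the two partners stand at a C8-N9 bond order of 2.08 at the transition state and a C4-C3 bond order of 2.60.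

What about the shape of the path? The path runs in one stage, with a synchronicity of 0.71 at the transition state. Along the path N6-C3 lags behind C8-C4. Does charge pass between the partners at this point? Partner A has given up 0.13 e of charge at the transition state, and partner B has taken up 0.13 e of charge at the transition state. Which pair of frontier orbitals stands closer? The gap from the HOMO of partner B to the LUMO of partner A at B3LYP-D3(BJ)/def2-SVP, 6.6 eV, is larger than the gap from the HOMO of partner A to the LUMO of partner B at B3LYP-D3(BJ)/def2-SVP, 4.8 eV.

Now you are ready for the energies. Unless the sentence names something else, read every energy as free energy (harmonic, 1 atm) at ωB97M-V/def2-TZVP on geometries from B3LYP-D3(BJ)/def2-SVP in the gas phase and every barrier as measured from the complex of the two partners. What does it cost to bring each partner into its shape at the transition state? The electronic distortion energy of partner B at B3LYP-D3(BJ)/def2-SVP in the gas phase, 4.3 kcal/mol, is smaller than that of partner A, 7.9 kcal/mol. Opposite that cost stands an electronic interaction energy of -15.2 kcal/mol between the two distorted partners at the transition state at B3LYP-D3(BJ)/def2-SVP in the gas phase. Across the whole path the calculation has a -100.4 kcal/mol reaction energy between the minima at the two ends of the path, in free energy (harmonic, 1 atm) at ωB97M-V/def2-TZVP//B3LYP-D3(BJ)/def2-SVP in the gas phase. And how high is the climb? With the saddle point and the minima on both sides kept as optimised at B3LYP-D3(BJ)/def2-SVP, the barrier in free energy (harmonic, 1 atm) above the complex of the two partners in the gas phase comes to 6.8 kcal/mol at B3LYP-D3(BJ)/def2-SVP, 7.3 kcal/mol at B3LYP/6-31G(d), 7.7 kcal/mol at B3LYP-D3(BJ)/def2-TZVP, 10.2 kcal/mol at M06-2X/def2-TZVP and 9.3 kcal/mol at ωB97M-V/def2-TZVP. The blind forecast of 17.0 kcal/mol for the barrier in free energy (harmonic, 1 atm) above the complex of the two partners at ωB97M-V/def2-TZVP//B3LYP-D3(BJ)/def2-SVP in the gas phase was 7.7 kcal/mol too high.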